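`N[C:8](N)=[N:7][CH2:1][CH:5]=O`

C8-C5 has to be made and C1-C5 has to be broken in `N[C:8](N)=[N:7][CH2:1][CH:5]=O>>N[C:8](N)([N:7]=[CH2:1])[CH:5]=O`. In this step a carbon-carbon bond forms, a carbon-carbon bond breaks, a carbon-nitrogen single bond becomes a double bond and a carbon-nitrogen double bond becomes a single bond; the steps of its class, steps that start from one molecule, taken from two public data sets and computed anew, all share this pattern of bonds between the same elements. The sorting looks at the changing bonds and at which of them share an atom, at nothing beyond in the molecule; the members hold up to 10 non-hydrogen atoms. What is the reactant? It is a guanidine: C8 carries two amino groups and a double bond to N7, and N7 carries a single bond to C1. C1 is a methylene carbon with two hydrogens, and its other neighbour is C5, the carbon of an aldehyde group, with one hydrogen and a double bond to oxygen. Which atoms take part? There are four of them, linked in the chain C5, C1, N7, C8, with C5 and C8 as its two ends. At the saddle point these reacting atoms form a ring of four atoms. In the same step, C1-N7 rises to a double bond and C8-N7 drops to a single bond. What is new in the product? C8 now has four single bonds, to the two amino groups, to N7 and to C5, and the aldehyde carbon C5 bears C8 in place of C1. N7 bears a double bond to C1, which is now a methylene end. In this class one molecule passes through the saddle point; level, geometries and harmonic frequencies: B3LYP-D3(BJ)/def2-SVP, gas phase; both barriers count from the minimum at the reactant end of the path. At absolute zero the vibrations still hold energy, the zero-point energy; its change up to the saddle point corrects the electronic barrier. This step has an electronic barrier of 79.4 kcal/mol; with zero-point energy it stands at 76.0 kcal/mol: a correction of -3.4 kcal/mol. Counted over 139 of the class's steps, the correction has a median of -2.6 kcal/mol; the middle four fifths reach from -3.7 kcal/mol to -1.7 kcal/mol; the step told here lies inside that range. To estimate a further step of this class, take 2.6 kcal/mol off its electronic barrier and expect to be within 1.1 kcal/mol, as for at least four in five counted steps. Here: 79.4 kcal/mol less 2.6 kcal/mol leaves 76.8 kcal/mol, against 76.0 kcal/mol computed: 0.8 kcal/mol apart, inside the margin.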